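The reactant `[H]/N=C(/[N:6]=[NH2+])[N:5]([CH:8]=C)[CH2-:3]` is built around one central carbon that carries three nitrogen substituents: an imine nitrogen with its hydrogen, the atom N6, and the atom N5. N6 is drawn with a double bond to a terminal nitrogen that holds two hydrogens and the formal positive charge. N5 is a tertiary nitrogen: besides the central carbon it bears the vinyl group through C8 and the methylene carbon C3, which is drawn with the formal negative charge. N5 and N6 are thus separated by a single atom, the central carbon, and the vinyl carbon C8 sits on one of them.

In the product `[H]/N=C(/[N:6](N)[CH:8]=C)[N:5]=[CH2:3]` the vinyl group stands on the other nitrogen. N6-C8 forms and C8-N5 breaks, while the carbon-carbon double bond of the vinyl group is drawn unchanged. The formal charges are gone. N6 now carries an amino group through a single bond, and C3-N5 rises to a double bond, so the methylene carbon ends as part of an imine. The whole reaction is `[H]/N=C(/[N:6]=[NH2+])[N:5]([CH:8]=C)[CH2-:3]>>[H]/N=C(/[N:6](N)[CH:8]=C)[N:5]=[CH2:3]`.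

Three questions are open. Where on the path does the transition state lie? How do the two bonds at C8 stand relative to one another at that place? Does the migration pause at a minimum on the way?

To follow the bonds a measure is needed: bond orders are Wiberg bond orders in the IAO basis and charges are IAO charges. For the heights, energies are given in electronic energy at B3LYP-D3(BJ)/def2-SVP in the gas phase, unless something else is named, and a barrier is counted from the minimum at the reactant end of the path.

The thing to look at on the reactant side is the distance from C8 to each of the two nitrogens. In the calculation, 24% into the stretch of the path in which the bonds change, the electronic energy at B3LYP-D3(BJ)/def2-SVP in the gas phase stands at 24.3 kcal/mol above the minimum at the reactant end of the path; N6-C8 is 2.12 Å long (bond order 0.15), C8-N5 is 1.48 Å long (0.93).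

Next comes the top of the profile. The computed path has a 33.1 kcal/mol barrier in electronic energy above the minimum at the reactant end of the path at B3LYP-D3(BJ)/def2-SVP in the gas phase. A single-point energy on the same geometries yields a 27.5 kcal/mol barrier in electronic energy above the minimum at the reactant end of the path at ωB97M-V/def2-TZVP//B3LYP-D3(BJ)/def2-SVP in the gas phase. As to its place, the transition state lies at 41% of the stretch of the path in which the bonds change, and judged by how far the bond changes have come, the transition state is early. At the summit C8 is held by both nitrogens: 41% into the stretch of the path in which the bonds change, the electronic energy at B3LYP-D3(BJ)/def2-SVP in the gas phase stands at 33.1 kcal/mol above the minimum at the reactant end of the path; N6-C8 is 1.79 Å long (bond order 0.52), C8-N5 is 1.61 Å long (0.72). For the two bonds compared, at the transition state, N6-C8 is further along than C8-N5. Each bond also has its own midpoint: N6-C8 reaches half of its change at 43% of the stretch of the path in which the bonds change, and C8-N5 reaches half of its change at 48% of that stretch.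

On the question of a resting place, the path runs in two stages through a single transition state, with no minimum between them.

What remains is the product end, where the interest lies in the separation of C8 from its former partner N5 and in the energy of the rearranged skeleton. There, 99% into the stretch of the path in which the bonds change, the electronic energy at B3LYP-D3(BJ)/def2-SVP in the gas phase stands at 17.4 kcal/mol below the minimum at the reactant end of the path; N6-C8 is 1.44 Å long (bond order 0.99), C8-N5 is 2.60 Å long (0.01).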